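`C[S@@:6]([S:5][CH3:9])=[O:1]`

The one position that varies in this series is the group on S6, and five groups are tried there: methyl in `[CH3:9][S:5][S@:6](C)=[O:1]`, cyano in `[CH3:9][S:5][S@:6](=[O:1])C#N`, tert-butyl in `[CH3:9][S:5][S@:6](=[O:1])C(C)(C)C`, trifluoromethyl in `[CH3:9][S:5][S@:6](=[O:1])C(F)(F)F` and 4-methoxyphenyl in `COc1ccc([S@:6](=[O:1])[S:5][CH3:9])cc1`. Apart from that group the five reactants are drawn alike: S6 carries O1 through a double bond and S5 through a single bond, and S5 carries a methyl group whose carbon is C9 and one of whose hydrogens is H9. Drawn with its labels, the reaction of the methyl member is `C[S@@:6]([S:5][CH3:9])=[O:1]>>[CH2:9]=[S:5].C[S:6][OH:1]`. The 4-methoxyphenyl member carries the same labels on its reacting atoms: `COc1ccc([S@:6](=[O:1])[S:5][CH3:9])cc1>>COc1ccc([S:6][OH:1])cc1.[S:5]=[CH2:9]`.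

The same three bonds form or break in every member. H9-O1 forms, while H9-C9 and S5-S6 break. H9 passes from C9 to O1, and the chain S6, S5, C9 comes apart between its two sulfur atoms. C9-S5 rises to a double bond, and the part holding C9 and S5 leaves as `[CH2:9]=[S:5]`. The other part keeps the group on S6 and now has the former H9 on O1, as in `C[S:6][OH:1]` for the methyl member. In the methyl, cyano, tert-butyl and trifluoromethyl members S6-O1 drops to a single bond. In the same four members the reacting atoms at the transition state form a ring of five atoms: H9, C9, S5, S6 and O1.

What differs sits directly on S6, the sulfur atom that holds O1 and is bonded to S5. Every group is joined to S6 through a carbon atom. The atom that gives up H9 is C9 and the atom that takes it up is O1 in all five. Those two atoms place every member in one group. The attached carbon does separate them. In the methyl, tert-butyl and trifluoromethyl groups it is a saturated carbon, bearing three hydrogens, three methyl groups and three fluorine atoms in that order. In the cyano group it is triply bonded to nitrogen. In the 4-methoxyphenyl group it belongs to a benzene ring, and the methoxy group stands on the ring carbon opposite.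

Two questions are open: how high is the barrier for each group on S6, and which other quantity changes from member to member along with it? And what does the transition state look like in each member?

The barrier comes up now. Barriers are counted from the reactant at its lowest located minimum; unless something else is named they are given in electronic energy, in the gas phase, at ωB97M-V/def2-TZVP//B3LYP-D3(BJ)/def2-SVP. The methyl and cyano groups stand side by side: the barrier in electronic energy above the reactant at its lowest located minimum at ωB97M-V/def2-TZVP//B3LYP-D3(BJ)/def2-SVP in the gas phase for the methyl member, 28.3 kcal/mol, and that for the cyano member, 28.7 kcal/mol, are about the same. The tert-butyl and trifluoromethyl groups form another pair: the barrier in electronic energy above the reactant at its lowest located minimum at ωB97M-V/def2-TZVP//B3LYP-D3(BJ)/def2-SVP in the gas phase for the tert-butyl member, 28.2 kcal/mol, is lower than that for the trifluoromethyl member, 29.4 kcal/mol. For the remaining reactant the calculation gives a barrier for the 4-methoxyphenyl member of 30.4 kcal/mol in electronic energy above the reactant at its lowest located minimum at ωB97M-V/def2-TZVP//B3LYP-D3(BJ)/def2-SVP in the gas phase. Across the five members the barriers cover a range of 2.2 kcal/mol between the lowest and the highest value of the barrier in electronic energy above the reactant at its lowest located minimum at ωB97M-V/def2-TZVP//B3LYP-D3(BJ)/def2-SVP in the gas phase in the series.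

The reaction energy is the quantity to take up next: it compares the reactant with the two separate molecules of the product side. In rising order of the reaction energy in electronic energy between the separate, relaxed molecules of the two sides at ωB97M-V/def2-TZVP//B3LYP-D3(BJ)/def2-SVP in the gas phase: the cyano member, 17.5 kcal/mol; the trifluoromethyl member, 21.4 kcal/mol; the methyl member, 26.2 kcal/mol, and the tert-butyl member, 26.6 kcal/mol, about the same; the 4-methoxyphenyl member, 27.8 kcal/mol. Does the reaction energy go along with the barrier here? Among the five members, in three of the five pairs that differ in both, the lower barrier in electronic energy above the reactant at its lowest located minimum at ωB97M-V/def2-TZVP//B3LYP-D3(BJ)/def2-SVP in the gas phase goes with the lower reaction energy between the separate, relaxed molecules of the two sides, in the other two with the higher: the two do not go one way together. Now to the geometry at the transition state.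

Three distances describe it, those of the two bonds at H9 and that of S5-S6. The optimised structures have 1.19 Å for H9-O1 and 1.42 Å for H9-C9 and 2.58 Å for S5-S6 at the transition state of the methyl member, and 1.25 Å for H9-O1 and 1.36 Å for H9-C9 and 2.62 Å for S5-S6 at the transition state of the cyano member. The same three distances are then 1.17 Å for H9-O1 and 1.45 Å for H9-C9 and 2.58 Å for S5-S6 at the transition state of the tert-butyl member, and 1.21 Å for H9-O1 and 1.39 Å for H9-C9 and 2.59 Å for S5-S6 at the transition state of the trifluoromethyl member. Next comes 1.19 Å for H9-O1 and 1.43 Å for H9-C9 and 2.60 Å for S5-S6 at the transition state of the 4-methoxyphenyl member.

The second measure of the transition state is the bond order. Bond orders are Wiberg bond orders in the IAO basis, at B3LYP-D3(BJ)/def2-SVP. How far has each bond come in a given member? Of the three bonds, H9-O1 has covered 62% of the way to its product bond order at the transition state of the tert-butyl member, H9-C9 has covered 63% of the way to its product bond order and S5-S6 has covered 56% of the way to its product bond order. For the pair at H9, H9-C9 and H9-O1 are about equally far along at the transition state of the tert-butyl member. The transition state of the tert-butyl member is late. Two comparisons describe the methyl member: at the transition state of the methyl member, H9-C9 and H9-O1 are about equally far along, and at the transition state of the methyl member, H9-O1 and S5-S6 are about equally far along. The transition state of the methyl member is central. The three remaining members can be taken bond by bond as well. H9-O1, H9-C9 and S5-S6 are about equally far along at the transition state of the cyano member, and the transition state of the cyano member is central. The transition state of the trifluoromethyl member is central, and at the transition state of the trifluoromethyl member, H9-O1, H9-C9 and S5-S6 are about equally far along. At the transition state of the 4-methoxyphenyl member, H9-O1, H9-C9 and S5-S6 are about equally far along, and the transition state of the 4-methoxyphenyl member is late.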